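Here is the step in front of you: `CC[N:7]1CCCC1.C=C[CH2:9][Br:3]>>C=C[CH2:9][N+:7]1(CC)CCCC1.[Br-:3]`. Begin with what sits on the reacting atoms. The amine holds a five-membered ring of one nitrogen and four carbons. N7 is the ring nitrogen, and it carries an ethyl group as its third substituent. C9 is a methylene carbon with Br3 on one side and a vinyl group on the other. What has to happen? You can read that off the two sides of the drawing: N7-C9 forms, C9-Br3 breaks, the neutral amine ends up as an ammonium cation and Br3 ends up as bromide.

As drawn, from left to right, this step is a Menshutkin reaction (an amine with an alkyl halide).

What would you expect from these structures alone? The forecaster reasoned that one transition state would carry the whole change, with no intermediate along the way. It thought the vinyl group next to C9 should ease the displacement by delocalising the partial positive charge there. It expected bromide to be a good leaving group and the ring nitrogen to be a good nucleophile. It reasoned that a polar solvent should stabilise the separating charges and keep the barrier in check. The forecaster expected C9-Br3 to change before N7-C9. It judged that the transition state should sit in the centre of the path.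

Now to the calculation. The level is B3LYP-D3(BJ)/ma-def2-SVP (with p functions on hydrogen) in a conductor-like polarizable continuum model of acetonitrile and the energies are given in electronic energy, unless something else is named; a barrier is counted from the complex of the two partners; the geometries were optimised in that medium too. By bond order is meant the Wiberg bond order in the IAO basis.

Walk along the path now, and keep your eye on N7, C9 and Br3. 24% into the stretch of the path in which the bonds change, the electronic energy at B3LYP-D3(BJ)/ma-def2-SVP (with p functions on hydrogen) in a conductor-like polarizable continuum model of acetonitrile stands at 3.9 kcal/mol above the complex of the two partners; N7-C9 is 2.55 Å long (bond order 0.14), C9-Br3 is 2.34 Å long (0.61). Where does the transition state lie? The transition state comes at 33% of the stretch of the path in which the bonds change. The blind forecast that the transition state would be central does not hold: judged by how far the bond changes have come, the transition state is early.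

How high is that saddle point? The calculation finds a 4.3 kcal/mol barrier in electronic energy above the complex of the two partners at B3LYP-D3(BJ)/ma-def2-SVP (with p functions on hydrogen) in a conductor-like polarizable continuum model of acetonitrile. Beside it stands a 10.6 kcal/mol barrier in electronic energy above the complex of the two partners at ωB97M-V/def2-TZVP//B3LYP-D3(BJ)/ma-def2-SVP (with p functions on hydrogen) in a conductor-like polarizable continuum model of acetonitrile. The blind forecast of 18.0 kcal/mol for the barrier in electronic energy above the complex of the two partners at B3LYP-D3(BJ)/ma-def2-SVP (with p functions on hydrogen) in a conductor-like polarizable continuum model of acetonitrile was 13.7 kcal/mol too high. As for the sequence, the blind forecast that C9-Br3 would change before N7-C9 along the path has the numbers leaning in its favour: the bond orders put C9-Br3 ahead, though the lead is not wide enough on every measure for a firm call.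

Go on past the saddle point. Look at N7-C9 and C9-Br3 once more. 77% into the stretch of the path in which the bonds change, the electronic energy at B3LYP-D3(BJ)/ma-def2-SVP (with p functions on hydrogen) in a conductor-like polarizable continuum model of acetonitrile stands at 7.8 kcal/mol below the complex of the two partners; N7-C9 is 1.93 Å long (bond order 0.65), C9-Br3 is 2.88 Å long (0.09). The point at 77% of that stretch is not the path's end: its energy stands 21.7 kcal/mol above the minimum at the product end of the path. Overall, the step has a -29.5 kcal/mol reaction energy in electronic energy between the minima at the two ends of the path at B3LYP-D3(BJ)/ma-def2-SVP (with p functions on hydrogen) in a conductor-like polarizable continuum model of acetonitrile. How many stages does the path have? The blind forecast that the path would run in one stage holds: the path has a single stage.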